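In the ketene `CO[CH:2]=[C:5]=O` a methoxy group sits on C2, and C2 is double-bonded to C5, which carries the ketene oxygen. In the aldehyde `COC(=O)OC[CH:1]=[O:9]` the carbonyl carbon C1 bears a hydrogen and a methylene group, and that methylene carries a methyl carbonate group through oxygen. O9 is the carbonyl oxygen. The product `COC(=O)OC[C@H:1]1[O:9][C:5](=O)[C@H:2]1OC` contains a four-membered ring. Its ring atoms are C1, C2, C5 and O9. Two bonds form, C2-C1 and C5-O9. C2-C5 drops to a single bond, and C1-O9 drops to a single bond.

Three things have to be known before this reaction can be called understood. How high is the pass? Where on the path does it lie? Do the two new bonds arrive as one event or as two?

From the structures alone, one would expect C5 to be the site most open to attack. The forecaster reasoned that O9, with its lone pairs, would make the first contact at C5. The forecaster pictured charge separating at that contact, with a cationic C1 and an enolate-type charge spread over C2 and the ketene oxygen. C2 would then attack C1 to close C2-C1. The forecaster concluded that the path should run in two stages through one saddle, and that C5-O9 would change before C2-C1. The forecaster judged that the transition state would be central, since C5-O9 should have come a good way there while C2-C1 would have only begun. The forecaster thought that the methoxy group and the carbonate-bearing methylene should help the barrier somewhat.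

Those are claims, and each needs a yardstick before it can be tested. For heights, barriers are counted from the complex of the two partners; unless something else is named they are given in electronic energy, in the gas phase, at B3LYP-D3(BJ)/def2-SVP. For bonds, the charges are IAO charges and the bond orders are of Wiberg's kind, in the IAO basis.

Where, then, is the top of the pass? The transition state comes at 24% of the stretch of the path in which the bonds change. What do the two contacts look like at that place? 24% into the stretch of the path in which the bonds change, the electronic energy at B3LYP-D3(BJ)/def2-SVP in the gas phase stands at 15.4 kcal/mol above the complex of the two partners; C2-C1 is 2.39 Å long (bond order 0.22), C5-O9 is 1.90 Å long (0.34).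

How high is the pass, counted properly? The calculation arrives at a 15.4 kcal/mol barrier in electronic energy above the complex of the two partners at B3LYP-D3(BJ)/def2-SVP in the gas phase. Does one method suffice for that height? Beside it stands an 18.9 kcal/mol barrier in electronic energy above the complex of the two partners at ωB97M-V/def2-TZVP//B3LYP-D3(BJ)/def2-SVP in the gas phase.

Turning to the height, the blind forecast of 25.0 kcal/mol for the barrier in electronic energy above the complex of the two partners at B3LYP-D3(BJ)/def2-SVP in the gas phase was 9.6 kcal/mol too high. The blind forecast that the transition state would be central does not hold: judged by how far the bond changes have come, the transition state is early.

A sceptic still wants to see the far side of the pass. What has become of the two contacts once the ring is nearly drawn on the way down? 75% into the stretch of the path in which the bonds change, the electronic energy at B3LYP-D3(BJ)/def2-SVP in the gas phase stands at 10.6 kcal/mol below the complex of the two partners; C2-C1 is 1.71 Å long (bond order 0.83), C5-O9 is 1.40 Å long (0.95).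

That leaves the third question, and it needs a measure for each bond on its own. C5-O9 reaches half of its change at 31% of the stretch of the path in which the bonds change; C2-C1 reaches half of its change at 41% of that stretch. The blind forecast that the path would run in two stages does not hold: along the path the bonds change in one stage. On the sequence of the two bonds, the forecast that C5-O9 would change before C2-C1 along the path has the numbers leaning in its favour: they put C5-O9 ahead, though not by enough on every measure for a firm call.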